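Which bonds does the step `Cl[C:9]([CH:7]=[CH2:1])=[CH2:8].c1coc([C:5](c2ccco2)=[S:6])c1>>Cl[C:9]1=[CH:7][CH2:1][S:6][C:5](c2ccco2)(c2ccco2)[CH2:8]1` make and break, what stands at its reacting atoms, and where does the step stand in its class?

C8-C5 forms and C1-S6 forms. C5-S6 drops to a single bond, C7-C1 drops to a single bond, C8-C9 drops to a single bond, and C9-C7 rises to a double bond. The step drawn here, read from left to right, is a hetero-Diels-Alder reaction of a diene with a thiocarbonyl compound.

The diene `[CH2:1]=[CH:7][C:9](=[CH2:8])Cl` is an open chain of four carbons in the order C8, C9, C7, C1, drawn with one double bond at each end of the chain. C8 and C1 are methylene ends with two hydrogens each, C7 carries one hydrogen, and C9 carries the chlorine. The thiocarbonyl compound `[S:6]=[C:5](c1ccco1)c1ccco1` has a carbon-sulfur double bond between C5 and S6, and C5 carries two furan rings, each attached through the ring carbon next to the ring oxygen.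

Of the new bonds, C8-C5 joins one methylene end of the diene to the carbon that bears the furan rings, and C1-S6 joins the other methylene end to sulfur. The product `Cl[C:9]1=[CH:7][CH2:1][S:6][C:5](c2ccco2)(c2ccco2)[CH2:8]1` is one molecule with a six-membered ring of five carbons and one sulfur. In that ring, C5 bears both furan rings and no hydrogen, and the chlorine on C9 stands on the ring double bond.

Each reaction energy is taken between the separate, relaxed molecules of the two sides; one set of geometries, optimised at B3LYP-D3(BJ)/def2-SVP, serves both levels; the energies are electronic, in the gas phase. This step's reaction energy is -18.5 kcal/mol at B3LYP/def2-SVP and -29.4 kcal/mol at B3LYP-D3(BJ)/def2-SVP; the shift is -10.9 kcal/mol. For this class (160 counted steps), the median shift is -11.5 kcal/mol, with eight of ten between -14.2 kcal/mol and -7.9 kcal/mol; this step is among those counted and lies inside that span. Given a further step of the class, the estimate of the reaction energy at B3LYP-D3(BJ)/def2-SVP is the value at B3LYP/def2-SVP less 11.5 kcal/mol, with a margin of 3.6 kcal/mol, that span's farthest reach from its median; such a margin covers the move from one level to the other and says nothing of the error left at the second. Applied to this step, the rule turns -18.5 kcal/mol into -30.0 kcal/mol (less 11.5 kcal/mol); the calculation at B3LYP-D3(BJ)/def2-SVP has -29.4 kcal/mol; the two values lie 0.6 kcal/mol apart, inside the margin; if the 11.5 kcal/mol is left out, the gap comes to 10.9 kcal/mol. This step's reaction energy is better taken from ωB97M-V/def2-TZVP, which on the same geometries gives -36.9 kcal/mol.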